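What happens to the atoms in this ring closure, and how high is its barrier?

Begin with the groups in the drawing: `C/[N:2]=[CH:5]/[CH-:3][N+:8]#[C:4]c1ccncc1>>C[n:2]1[cH:5][cH:3][n:8][c:4]1-c1ccncc1`. As drawn, from left to right, this step is a ring closure of a C-imidoyl nitrile ylide to an imidazole. C4 carries a pyridine ring, joined through the ring carbon para to the pyridine nitrogen, and it is triply bonded to N8, which bears the formal positive charge. N8 is singly bonded to C3, a carbon with one hydrogen and the formal negative charge. C3 is singly bonded to C5, a carbon that also has one hydrogen, and C5 is doubly bonded to N2, which carries a methyl group. The atoms N2, C5, C3, N8 and C4 form an open chain, with N2 and C4 at its ends.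

One bond forms, C4-N2, and it joins those two ends. In a Kekulé drawing of the product, C5-N2 drops to a single bond, C3-C5 rises to a double bond, and C4-N8 is a double bond in place of the triple one. The product `C[n:2]1[cH:5][cH:3][n:8][c:4]1-c1ccncc1` holds a new five-membered ring and no formal charges, with the methyl group on N2 and the pyridine ring on C4.

In the steps of this class one molecule passes through the saddle point; either barrier is a height above the reactant at its lowest located minimum; energies, harmonic frequencies and geometries are from B3LYP-D3(BJ)/def2-SVP, the gas ideal, 1 atm, 298.15 K. To reach a free energy of activation the electronic barrier is corrected for zero-point energy, for thermal enthalpy and, through minus the temperature times its change, for entropy. On this step a correction of +0.7 kcal/mol links the electronic barrier, 1.5 kcal/mol, to the barrier in free energy, 2.2 kcal/mol. By itself the entropy term is +1.5 kcal/mol: on one molecule's way to the saddle point, translation and nearly all rotation stay as they were. The median of the corrections over 77 counted steps of this class is +0.6 kcal/mol; between +0.1 kcal/mol and +1.2 kcal/mol lie four of five; the step told here lies inside that range. An estimate for a further step of the class: its electronic barrier and 0.6 kcal/mol on top, give or take 0.6 kcal/mol; at least four counted steps in five bear that out. Applied here the rule yields 2.1 kcal/mol, the calculation 2.2 kcal/mol; that leaves 0.1 kcal/mol, which is inside the margin.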